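`CCC1(CC)CC[C:9](=[O+:2][O-:6])CC1`

The bonds that have to change here are C9-O6 and C9-O2, in the step `CCC1(CC)CC[C:9](=[O+:2][O-:6])CC1>>CCC1(CC)CC[C:9]2(CC1)[O:2][O:6]2`. The step drawn here, read from left to right, is a closure of a carbonyl oxide to a dioxirane. The reactant `CCC1(CC)CC[C:9](=[O+:2][O-:6])CC1` is built on a six-membered carbon ring. One ring carbon carries two ethyl groups, and the ring carbon opposite it is C9, which has two ring methylene neighbours and bears no hydrogen. C9 is doubly bonded to O2, which carries a formal positive charge, and O2 is singly bonded to the terminal O6, which carries a formal negative charge. O6 has no bond to carbon in the reactant. C9-O6 forms, joining the terminal oxygen to the carbon, and C9-O2 drops to a single bond. The product `CCC1(CC)CC[C:9]2(CC1)[O:2][O:6]2` has a new three-membered ring of C9, O2 and O6, spiro-joined to the carbocycle at C9, which now bears four single bonds; both oxygens are formally uncharged. On geometries from B3LYP-D3(BJ)/def2-SVP throughout: electronic energies in the gas phase, with barriers from the reactant at its lowest located minimum. -0.5 kcal/mol: by so much this step's barrier moves from B3LYP/def2-SVP, 22.8 kcal/mol, to B3LYP-D3(BJ)/def2-SVP, 22.3 kcal/mol. In its class the 32 steps computed alike have a median move of 0.0 kcal/mol; eight of ten of those steps lie between -0.9 kcal/mol and +0.3 kcal/mol: this step lies inside that span. The class's median move is small, 0.0 kcal/mol, so it is the allowance that counts; for a next step computed alike expect the barrier at B3LYP-D3(BJ)/def2-SVP within 0.9 kcal/mol of its barrier at B3LYP/def2-SVP plus the class's median: of the steps counted, eight of ten or more bear that out. Left as they are, this step's two barriers are 0.5 kcal/mol apart; the sum with the median, 22.8 kcal/mol, is 0.5 kcal/mol off, within the allowance. This step is not among the 32 steps counted.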